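Start with the groups around the reacting atoms in `C=[C:2]([CH:8]=O)/[C:9](C)=[N:6]/N>>C=[C:2]1[N:6](N)[C:9]1(C)[CH:8]=O`: a formyl group on C2, a methyl group on C9 and an amino group on N6. What changes in this step is this: a carbon-carbon bond forms, a carbon-nitrogen bond forms, a carbon-carbon bond breaks and a carbon-nitrogen double bond becomes a single bond; the class of this step holds steps that start from one molecule, taken from a public data set and computed anew, that share one pattern of such changes with it. Membership goes by the changing bonds and by which of them share an atom, not by what else the molecule bears; the largest member has 10 non-hydrogen atoms. The reactant `C=[C:2]([CH:8]=O)/[C:9](C)=[N:6]/N` has no ring. C2 carries three things: a methylene end joined to it by a double bond, the formyl carbon C8, and C9. C9 is the carbon of a hydrazone: it carries the methyl group, is joined to C2 by a single bond and is joined to N6 by a double bond. The formyl group and the carbon-nitrogen double bond therefore stand on neighbouring carbons. In the step the formyl group changes carbon: C2-C8 breaks and C9-C8 forms. C2-N6 forms as well, and C9-N6 drops to a single bond. At the saddle point the four reacting atoms form a ring of four atoms. New in the product `C=[C:2]1[N:6](N)[C:9]1(C)[CH:8]=O` is a three-membered ring of C2, N6 and C9. C2 now bears the methylene end outside that ring, N6 the amino group, and C9 the methyl group and the formyl group. The two barriers told here count from the minimum at the reactant end of the path; in this class one molecule passes through the saddle point; all at B3LYP-D3(BJ)/def2-SVP in the gas phase, the geometries and harmonic frequencies too. The energy that vibrations keep at absolute zero, the zero-point energy, differs between starting point and saddle point: that difference is added to the electronic barrier. This step has an electronic barrier of 89.9 kcal/mol; with zero-point energy it stands at 86.9 kcal/mol: a correction of -3.0 kcal/mol. 99 steps counted for the class: a median correction of -2.4 kcal/mol, four in five between -3.3 kcal/mol and -1.5 kcal/mol; this step's correction lies inside that range. An estimate for a further step of the class: its electronic barrier with 2.4 kcal/mol taken off, give or take 0.9 kcal/mol; at least four counted steps in five bear that out. Checked on this step itself: 87.5 kcal/mol from the rule, 86.9 kcal/mol from the calculation, a distance of 0.6 kcal/mol, inside the margin.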